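The question is how high the barrier of the step `C[N:9](N)[O:8][NH:7][CH2:3]C>>C[N:9](N)[CH2:3]C.[O:8]=[NH:7]` is and what its transition state looks like.

On seeing the structures, the forecaster pictured a concerted intramolecular migration of the ethyl carbon C3 from N7 to N9. It reasoned that the oxygen link to N9 would give way in the same event. It also expected O8 and N7 to depart as a closed-shell fragment.

The drawing itself gives the connections. In the reactant O8 joins N7 to N9, N7 carries the ethyl group through C3, and N9 carries a methyl group and an amino group. In the same step C3-N9 forms, C3-N7 breaks, N9-O8 breaks, and N7-O8 rises to a double bond. The reacting atoms C3, N7, O8 and N9 make a ring of four atoms at the transition state.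

The forecaster reasoned that a four-centre transfer of a saturated carbon would be costly because the carbon could not use both partial bonds with good overlap at once. It argued that the weak nitrogen-oxygen single bond, the amino group on N9 and the new double bond should lower that cost. Even so, the forecaster judged that the electronic reorganisation would look more like a forbidden shift than an allowed pericyclic process. The forecaster concluded that this would outweigh the savings.

For the geometry, the forecaster expected C3-N7 to be strongly stretched because carbon migration would have to be advanced before N9 could bond. It expected N9-O8 to be stretched less severely since its cleavage would trail slightly and complete as the new double bond formed. With bond breaking and bond making both partly developed, the forecaster judged that the transition state should sit near the middle of the path.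

Now the calculation. Barriers are counted from the minimum at the reactant end of the path; unless something else is named they are given in electronic energy, in the gas phase, at ωB97M-V/def2-TZVP//B3LYP-D3(BJ)/def2-SVP.

Which motion carries the system across the top of the climb? The optimised structure has a single imaginary frequency of 399i cm-1. Within that motion, C3-N9 makes up 52% of the stretching of the three forming and breaking bonds in the imaginary mode, C3-N7 makes up 42% of the stretching of the three forming and breaking bonds in the imaginary mode, and N9-O8 makes up 5% of the stretching of the three forming and breaking bonds in the imaginary mode.

How high is the climb? On the geometries optimised at B3LYP-D3(BJ)/def2-SVP, the saddle point's and those of the minima on both sides, the barrier in electronic energy above the minimum at the reactant end of the path in the gas phase comes to 81.0 kcal/mol at B3LYP-D3(BJ)/def2-SVP, 85.6 kcal/mol at M06-2X/def2-TZVP and 84.3 kcal/mol at ωB97M-V/def2-TZVP. The blind forecast of 44.0 kcal/mol for the barrier in electronic energy above the minimum at the reactant end of the path at ωB97M-V/def2-TZVP//B3LYP-D3(BJ)/def2-SVP in the gas phase was 40.3 kcal/mol too low. The balance between the two ends of the step comes out as a 0.4 kcal/mol reaction energy in electronic energy between the minima at the two ends of the path at ωB97M-V/def2-TZVP//B3LYP-D3(BJ)/def2-SVP in the gas phase.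

Next come the distances, beginning with the bond that releases the ethyl carbon. The optimised structures have C3-N7 measuring 1.46 Å at the reactant end of the path and C3-N7 measuring 2.36 Å at the transition state. The forecast of 2.05 Å for C3-N7 was 0.31 Å too short.

The oxygen link to the hydrazine nitrogen comes next, and the calculation shows N9-O8 measuring 1.49 Å at the reactant end of the path and N9-O8 measuring 1.45 Å at the transition state. The forecast of 1.75 Å for N9-O8 was 0.30 Å too long.

On the forming side, the geometries give C3-N9 measuring 2.04 Å and C3-N9 measuring 1.46 Å at the product end of the path. C3-N9 at the transition state, 2.04 Å, is shorter than C3-N7, 2.36 Å.

Distances are one measure, and electron distribution is another. By bond order is meant the Wiberg bond order in the IAO basis, by charge the IAO charge, at B3LYP-D3(BJ)/def2-SVP. The three bonds that form or break carry C3-N9 with a bond order of 0.43 at the transition state, C3-N7 with a bond order of 0.39 and N9-O8 with a bond order of 0.87. The departing fragment has N7-O8 with a bond order of 1.05. The nitrogen that loses the ethyl carbon carries -0.19 e on N7 at the reactant end of the path and -0.47 e on N7 at the transition state.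

How far has each bond come? C3-N9 has covered 42% of the way to its product bond order, and C3-N7 has covered 61% of the way to its product bond order. For the oxygen link, N9-O8 has covered -1% of the way to its product bond order. Over the set, the three forming and breaking bonds have made 34% of their change in bond order on average. The blind forecast that the transition state would be central does not hold: this is an early transition state.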